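What bonds change in `[CH:6]#[N+:9][CH2-:7].O=C1OC[CH:1]=[CH:2]1>>O=C1OC[C@H:1]2[CH2:7][N:9]=[CH:6][C@@H:2]12`, and what does its barrier come to in two kinds of calculation?

Two bonds have to be made, C6-C2 and C7-C1. The step drawn here, read from left to right, is a 1,3-dipolar cycloaddition of a nitrile ylide to an alkene. The ylide `[CH:6]#[N+:9][CH2-:7]` is a three-atom chain: C6 carries one hydrogen and a triple bond to N9, N9 has the formal positive charge, and C7 is a methylene end with the formal negative charge. The alkene `O=C1[CH:2]=[CH:1]CO1` is part of a five-membered cyclic ester: C2 stands next to the carbonyl carbon, and C1 next to the ring methylene bound to the ring oxygen. The C2-C1 bond drops to a single bond. New in the product `O=C1OC[C@H:1]2[CH2:7][N:9]=[CH:6][C@@H:2]12` is a second five-membered ring, free of formal charges and fused to the ester ring at C2-C1: C6 is double-bonded to N9, C7 is a methylene between N9 and C1, and C1 and C2 are saturated fusion carbons.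

Electronic energies in the gas phase, barriers from the separated molecules; both levels on geometries from B3LYP-D3(BJ)/def2-SVP. +1.8 kcal/mol: by so much this step's barrier moves from B3LYP-D3(BJ)/def2-SVP, 2.0 kcal/mol, to B3LYP-D3(BJ)/def2-TZVP, 3.8 kcal/mol. In its class the 250 steps computed alike have a median move of +1.9 kcal/mol; eight of ten are found in the span from +1.4 kcal/mol to +2.6 kcal/mol: this step lies inside that span. The B3LYP-D3(BJ)/def2-TZVP barrier of a next step computed alike is estimated from its B3LYP-D3(BJ)/def2-SVP barrier by adding the class's median, and 0.7 kcal/mol is the allowance: no fewer than eight of ten counted steps lay within the allowance. Left as they are, this step's two barriers are 1.8 kcal/mol apart; the median puts the sum at 3.9 kcal/mol, a distance of 0.1 kcal/mol: within the allowance. The 250 steps counted include this step.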